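Question: for the step `S(=O)(c1c2cccnc2n(c1)[C@H]1CCN(CC)C1)(=O)c1n2c(n[c:2]1[Cl:6])scc2.[O-:7][c:1]1ccccc1>>c1c[c:1](ccc1)[O:7][c:2]1nc2sccn2c1S(=O)(=O)c1cn([C@H]2CCN(CC)C2)c2c1cccn2.[Cl-:6]`, what changes at C2, and how high is the barrier?

C2-O7 has to form and C2-Cl6 has to break. The step is an attack of an anion on a halogen-bearing aromatic carbon. In the substrate, C2 carries Cl6 and lies between a ring nitrogen and the ring carbon that bears the sulfonyl group. In the phenoxide, O7 is the anionic oxygen, bonded to C1 of the phenyl ring. In the product, C2 bears the phenoxy group through O7, and Cl6 stands alone as chloride. The rest of the substrate is drawn unchanged on both sides of the arrow.

The open questions are these. How long are the two reacting bonds at the transition state, and what are their bond orders? Does the bond from O7 into the phenyl ring take part as well?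

For the answers, GFN2-xTB gave both the charges and the Wiberg bond orders. The saddle point shows 1.77 Å for C2-O7 and 1.77 Å for C2-Cl6 in the transition structure. The two sides of the step show C2-Cl6 of length 1.71 Å at the start of the path and C2-O7 measuring 1.36 Å at the product end of the path. The optimised saddle point carries a bond order of 0.50 for C2-O7 in the transition structure and a bond order of 0.93 for C2-Cl6. On the phenoxide side, the computation returns a bond order of 1.17 for C1-O7.

Which partner gives electrons? The phenoxide has given up charge at the transition state, and the substrate has taken up charge at the saddle point.

Now the energies. Gas-phase electronic energy is meant, measured from the partners' complex, where nothing else is named. OrbMol v2 (a neural network potential) gave both geometries and energies. How high is the saddle point? This step has a barrier that comes to 21.8 kcal/mol. And where does the step finish? The calculation assigns it a reaction energy of -29.4 kcal/mol from the first minimum to the last, where the products stay together as one complex. The path began from one initial conformer. The potential approximates ωB97M-V in def2-TZVPD. A fit to DFT on similar steps lowered the energy of the saddle point by three tenths of a kcal/mol.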